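What changes in `C/[CH:8]=[CH:6]\[CH2:5][O:9][C:3](C(F)(F)F)=[NH:2]>>C[C@@H:8]([CH:6]=[CH2:5])[NH:2][C:3](C(F)(F)F)=[O:9]`, and how high is its barrier?

N2-C8 has to be made and O9-C5 has to be broken.

The step drawn here, read from left to right, is a [3,3]-sigmatropic rearrangement of an allylic imidate to an amide (the Overman type).

In the reactant, O9 links the methylene carbon C5 to the imidate carbon C3. C3 carries the trifluoromethyl group and a double bond to N2, and N2 bears one hydrogen. C5 is also bonded to C6, which is joined by a double bond to C8, and C8 bears the methyl group. The methyl group and C5 are drawn cis across that double bond. The bonds between the reacting ends change as well: C3-O9 rises to a double bond, N2-C3 drops to a single bond, C5-C6 rises to a double bond, and C6-C8 drops to a single bond. At the saddle point the reacting atoms N2, C3, O9, C5, C6 and C8 form a ring of six atoms, in a chair shape. The product is the amide in which C8, a new stereocentre, bears N2, the methyl group, a hydrogen and the vinyl group made of C6 and C5, while C3 is now a carbonyl carbon.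

Both barriers count from the reactant at its lowest located minimum, at B3LYP-D3(BJ)/def2-SVP in the gas phase, with geometries and harmonic frequencies of that level; in this class one molecule passes through the saddle point. The energy that vibrations keep at absolute zero, the zero-point energy, differs between starting point and saddle point: that difference is added to the electronic barrier. This step has an electronic barrier of 32.2 kcal/mol; with zero-point energy it stands at 30.9 kcal/mol: a correction of -1.3 kcal/mol. Over 226 counted steps of the class: a median correction of -1.2 kcal/mol, -1.7 kcal/mol to -0.9 kcal/mol for four in five; this step's correction lies inside that range. On a further step of the class take 1.2 kcal/mol off the electronic barrier and keep a margin of 0.5 kcal/mol: that held in at least four of five counted steps. Tried on this step: 32.2 kcal/mol with 1.2 kcal/mol taken off comes to 31.0 kcal/mol; the calculation gives 30.9 kcal/mol: 0.1 kcal/mol off, inside the margin.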